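The problem as it is set: take `CC(C)(O)C[CH2:5][C:9]#[N:4]>>CC(C)(O)C[CH2:5][N+:4]#[C-:9]`, in which a cyano group turns round on its carbon chain. How high is the barrier above the reactant, and where does the transition state sit between the two sides?

The energies are electronic energies at B3LYP-D3/TZVP in the gas phase, each side as the set optimised it: the energies and the saddle point come from the RGD1 data set, which assigned the saddle point to this reaction with a trained classifier and reports no path followed from it at a DFT level. Ours are the bond orders (Wiberg, IAO basis) and the IAO charges, at B3LYP-D3(BJ)/def2-SVP on the set's geometries.

I read the structures before anything else. In the reactant the methylene carbon C5 is bonded to C9, the carbon of the cyano group. In the product C5 is bonded to N4, and C9 is the terminal atom with a formal negative charge. So C5-C9 breaks and C5-N4 forms. C9 and N4 are bonded on both sides. That makes a ring of three atoms at the saddle point: C5, C9, N4. The hydroxyl group and its two methyl groups sit further down the chain, on a carbon that is not among the reacting atoms.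

Now, what would one expect? The forecaster pictured C5 bridging C9 and N4, and it reasoned that both contacts should be stretched and close to equal. The forecaster thought a primary migrating carbon would get little support. It reasoned that the alcohol group should be a spectator. The forecaster concluded that the barrier should be out of reach for ordinary thermal conditions.

I turn to the geometry. The calculation gives lengths of 1.89 Å for C5-N4 and 1.84 Å for C5-C9 at the transition state. On the forming bond: the forecast of 1.95 Å for C5-N4 was 0.06 Å too long, which counts as a hit. On the breaking bond: the forecast of 1.98 Å for C5-C9 was 0.14 Å too long, which counts as a hit.

How far has each bond changed there? In bond order: C5-N4 stands at 42% of its change in bond order, and C5-C9 stands at 52% of its change in bond order. On position: the saddle point is central.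

Now the energies. The calculation gives a barrier above the reactant that comes to 63.7 kcal/mol. On that height: the blind forecast of 68.0 kcal/mol for the barrier was 4.3 kcal/mol too high. For the two sides the calculation gives a reaction energy of 22.1 kcal/mol. The way back has a 41.6 kcal/mol reverse barrier above the product.

The answer: a barrier of 63.7 kcal/mol above the reactant at B3LYP-D3/TZVP; a central transition state.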